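`CC/[CH:9]=[CH:2]/[CH:8]=[CH2:1].NC(=O)[CH:5]=[CH2:3]`

Two bonds have to be made: C1-C5 forms and C9-C3 forms. Nothing is broken outright. In the diene `CC/[CH:9]=[CH:2]/[CH:8]=[CH2:1]`, C1-C8 drops to a single bond and C2-C9 drops to a single bond, while between them C8-C2 rises to a double bond. In the amide-bearing alkene `NC(=O)[CH:5]=[CH2:3]`, C5-C3 drops to a single bond. C5 carries the amide group, C9 carries the ethyl group, and the product `CC[C@H:9]1[CH:2]=[CH:8][CH2:1][C@@H:5](C(N)=O)[CH2:3]1` is a cyclohexene with these two groups on ring carbons.

What has to be known about the passage itself? At the saddle point the reacting atoms form a ring of six atoms, the diene is s-cis, and the approach is endo. The saddle point and the minima on both sides were optimised at B3LYP-D3(BJ)/def2-SVP in the gas phase; every other level named below is a single point on those geometries.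

A barrier is a number only once its convention is fixed. Here it is: unless something else is named, an energy here is an electronic energy at B3LYP-D3(BJ)/def2-SVP in the gas phase, and a barrier is counted from the separated molecules.

How high is the barrier at the geometry's own level? The saddle point stands for an 11.6 kcal/mol barrier in electronic energy above the separated molecules at B3LYP-D3(BJ)/def2-SVP in the gas phase. What remains when the dispersion term is left away? On the same geometries the calculation gives a 21.8 kcal/mol barrier in electronic energy above the separated molecules at B3LYP/def2-SVP//B3LYP-D3(BJ)/def2-SVP in the gas phase. And what is the term's own share? Here, at B3LYP-D3(BJ)/def2-SVP, in electronic energy, the D3(BJ) dispersion term lowers the barrier, counted from the separated molecules, by 10.2 kcal/mol.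

What does the next functional by name give in the same basis set? The result is a 9.9 kcal/mol barrier in electronic energy above the separated molecules at PBE0-D3(BJ)/def2-SVP//B3LYP-D3(BJ)/def2-SVP in the gas phase. And with the triple-zeta basis set? Then one finds a 12.6 kcal/mol barrier in electronic energy above the separated molecules at PBE0-D3(BJ)/def2-TZVP//B3LYP-D3(BJ)/def2-SVP in the gas phase. One level is still open, and on those geometries it yields a 15.6 kcal/mol barrier in electronic energy above the separated molecules at ωB97X-D/def2-SVP//B3LYP-D3(BJ)/def2-SVP in the gas phase.

How does the product lie against the two separate reactants? The geometry's own level has a reaction energy of -43.8 kcal/mol in electronic energy between the separate, relaxed molecules of the two sides at B3LYP-D3(BJ)/def2-SVP in the gas phase. With the dispersion term left away comes a reaction energy of -35.6 kcal/mol in electronic energy between the separate, relaxed molecules of the two sides at B3LYP/def2-SVP//B3LYP-D3(BJ)/def2-SVP in the gas phase. In the order used above, the next entry is a reaction energy of -53.9 kcal/mol in electronic energy between the separate, relaxed molecules of the two sides at PBE0-D3(BJ)/def2-SVP//B3LYP-D3(BJ)/def2-SVP in the gas phase. After it stands a reaction energy of -48.2 kcal/mol in electronic energy between the separate, relaxed molecules of the two sides at PBE0-D3(BJ)/def2-TZVP//B3LYP-D3(BJ)/def2-SVP in the gas phase. The list closes with a reaction energy of -51.8 kcal/mol in electronic energy between the separate, relaxed molecules of the two sides at ωB97X-D/def2-SVP//B3LYP-D3(BJ)/def2-SVP in the gas phase.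

Which way, and by how much, does each level differ from the geometry's own in the barrier? To begin, in electronic energy in the gas phase, the change from B3LYP-D3(BJ)/def2-SVP to PBE0-D3(BJ)/def2-SVP//B3LYP-D3(BJ)/def2-SVP lowers the barrier, counted from the separated molecules, by 1.7 kcal/mol. Next, in electronic energy in the gas phase, the change from B3LYP-D3(BJ)/def2-SVP to PBE0-D3(BJ)/def2-TZVP//B3LYP-D3(BJ)/def2-SVP moves the barrier, counted from the separated molecules, by 1.0 kcal/mol, which counts as about the same. Finally, in electronic energy in the gas phase, the change from B3LYP-D3(BJ)/def2-SVP to ωB97X-D/def2-SVP//B3LYP-D3(BJ)/def2-SVP raises the barrier, counted from the separated molecules, by 4.0 kcal/mol.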